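I start with the frontier orbitals of the two molecules in this step, `C[C-:2](C)[N+:6]#[C:3]C1CC1.C[N:5]=[CH2:7]>>C[C:2]1(C)[N:6]=[C:3](C2CC2)[CH2:7][N:5]1C`. Partner A is `C[C-:2](C)[N+:6]#[C:3]C1CC1`, which bears C2, C3 and N6, and partner B is `[CH2:7]=[N:5]C`, which bears N5 and C7. The calculation places the HOMO of partner A at -4.9 eV at B3LYP-D3(BJ)/def2-SVP and the LUMO of partner A at 0.0 eV at B3LYP-D3(BJ)/def2-SVP. Beside them stand the HOMO of partner B at -6.9 eV at B3LYP-D3(BJ)/def2-SVP and the LUMO of partner B at -0.3 eV at B3LYP-D3(BJ)/def2-SVP. Electrons can pass between these molecules in two ways, so which pairing of orbitals is the one to watch? Of the two pairings, the gap from the HOMO of partner B to the LUMO of partner A at B3LYP-D3(BJ)/def2-SVP, 6.9 eV, is larger than the gap from the HOMO of partner A to the LUMO of partner B at B3LYP-D3(BJ)/def2-SVP, 4.6 eV.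

The step drawn here, read from left to right, is a 1,3-dipolar cycloaddition of a nitrile ylide to an imine.

Now the drawing. C2 carries two methyl groups and a formal negative charge, and it is bonded to N6, which carries a formal positive charge. N6 is triple-bonded to C3, and the cyclopropyl group stands on C3. In partner B, C7 is a methylene end double-bonded to N5, and N5 carries a methyl group. Two bonds form, C3-C7 and C2-N5. The drawn product holds a five-membered ring. C7-N5 drops to a single bond, and C3-N6 drops from a triple to a double bond. That leaves plenty to ask. Which partner hands over electrons once the two meet? How long are the new bonds at the transition state, and how much of the change has happened there? How high is the climb, and where does the step end?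

The path runs in one stage. The optimised transition state has C3-C7 at 2.27 Å and C2-N5 at 2.50 Å at the transition state. The finished ring has C3-C7 at 1.51 Å at the product end of the path and C2-N5 at 1.48 Å.

Lengths give the distances, and bond orders give the degree of bonding. Bond orders are Wiberg bond orders in the IAO basis and charges are IAO charges, at B3LYP-D3(BJ)/def2-SVP. The bond order of C2-N5 at the transition state, 0.17, is smaller than that of C3-C7, 0.30. Counted as a share of the whole change, C3-C7 has made 28% of its change in bond order at the transition state, and C2-N5 has made 17% of its change in bond order. The two forming bonds have made 22% of their change in bond order on average, with a synchronicity of 0.75 at the transition state. Among the bonds present in the starting molecules, the calculation has a C7-N5 bond order of 1.69 at the transition state and a C2-N6 bond order of 1.49. The transition state is early.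

Which partner hands over electrons on the way there? Partner A has given up 0.18 e of charge at the transition state, and partner B has taken up 0.18 e of charge at the transition state. N5, the nitrogen of partner B, carries -0.27 e on N5 at the reactant end of the path and -0.35 e on N5 at the transition state.

How high is the climb to this transition state? Unless the sentence names something else, read every energy as electronic energy with zero-point energy at ωB97M-V/def2-TZVP on geometries from B3LYP-D3(BJ)/def2-SVP in the gas phase and every barrier as measured from the complex of the two partners. The calculation gives a 7.4 kcal/mol barrier above the complex of the two partners, in electronic energy with zero-point energy at ωB97M-V/def2-TZVP//B3LYP-D3(BJ)/def2-SVP in the gas phase. Where does the step end? It closes with a -60.4 kcal/mol reaction energy between the minima at the two ends of the path, in electronic energy with zero-point energy at ωB97M-V/def2-TZVP//B3LYP-D3(BJ)/def2-SVP in the gas phase.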